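Let us put the step on the board: `C[N+:6](=[CH2:5])[CH2-:2].CC(C)OC[C:9]#[CH:1]>>CC(C)OC[C:9]1=[CH:1][CH2:5][N:6](C)[CH2:2]1`. Two bonds have to be made, C5-C1 and C2-C9, and the drawing marks no bond as broken outright. C5-N6 drops to a single bond. C1-C9, triple on the left, stands double on the right.

Now we take each species in turn. On the left we have `C[N+:6](=[CH2:5])[CH2-:2]`. N6 carries the positive charge and a methyl group, C5 is the methylene carbon joined to N6 by the double bond, and C2 is the methylene carbon with the negative charge. Its partner is `CC(C)OC[C:9]#[CH:1]`. C1 is the terminal alkyne carbon with its one hydrogen, and C9 is the inner alkyne carbon, joined to a methylene group whose oxygen carries an isopropyl group. On the right stands `CC(C)OC[C:9]1=[CH:1][CH2:5][N:6](C)[CH2:2]1`. We walk round its ring from N6 through C5, C1, C9 and C2 and back to N6, which makes a ring of five atoms. N6 keeps its methyl group, N6 and C2 carry no formal charge here, and the side chain with the oxygen stands on C9.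

The step drawn here, read from left to right, is a 1,3-dipolar cycloaddition of an azomethine ylide to an alkyne.

Two conventions go up beside the drawing as we start along the path. We take this one for the bonds: the bond orders are of Wiberg's kind, in the IAO basis and the charges are IAO charges. For the energies, unless something else is named, barriers are counted from the complex of the two partners and given in electronic energy, in the gas phase, at B3LYP-D3(BJ)/def2-SVP.

The path runs in one stage. Where does the transition state lie? The transition state lies at 20% of the stretch of the path in which the bonds change. And how far have the two forming bonds come there? At the transition state the two forming bonds stand, on average, at 14% of their change in bond order; under 40% counts as early and over 60% as late, so it is early; the per cent of the stretch measures something else, the place on the way.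

How high is that saddle point? The calculation gives a 1.4 kcal/mol barrier in electronic energy above the complex of the two partners at B3LYP-D3(BJ)/def2-SVP in the gas phase. Beside it we write a 2.3 kcal/mol barrier in electronic energy above the complex of the two partners at ωB97M-V/def2-TZVP//B3LYP-D3(BJ)/def2-SVP in the gas phase.

Now we turn to C5-C1 and C2-C9 on the path: once 25% of the stretch of the path in which the bonds change lies behind, the electronic energy at B3LYP-D3(BJ)/def2-SVP in the gas phase has come to 1.3 kcal/mol above the complex of the two partners; C5-C1 measures 2.48 Å (bond order 0.23), C2-C9 measures 2.51 Å (0.21).

Do C5-C1 and C2-C9 change together, or one after the other? Along the path C5-C1 and C2-C9 change together.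

Then we read C5-C1 and C2-C9 once again: once 97% of the stretch of the path in which the bonds change lies behind, the electronic energy at B3LYP-D3(BJ)/def2-SVP in the gas phase has come to 63.7 kcal/mol below the complex of the two partners; C5-C1 measures 1.59 Å (bond order 0.97), C2-C9 measures 1.62 Å (0.94).

From the point at 97% of that stretch the energy has 17.9 kcal/mol yet to fall to the minimum at the product end of the path. The step as a whole comes out with a -81.6 kcal/mol reaction energy in electronic energy between the minima at the two ends of the path at B3LYP-D3(BJ)/def2-SVP in the gas phase.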